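I start from the bonds in `O=c1o[cH:7][cH:1][cH:9][cH:4]1.O=C/[CH:5]=[CH:2]/C(F)(F)F>>O=C[C@@H:5]1[C@@H:7]2OC(=O)[C@@H:4]([CH:9]=[CH:1]2)[C@H:2]1C(F)(F)F`: C4-C2 forms and C7-C5 forms. No bond breaks as drawn. C2-C5 drops to a single bond. C4-C9 and C1-C7 each drop to a single bond, and C9-C1 rises to a double bond. The ring oxygen and its carbonyl group stay in the molecule and end up as a bridge in the bicyclic product. The trifluoromethyl group stays on C2, and the carbonyl group stays on C5.

As drawn, from left to right, this step is a Diels-Alder reaction of a 2-pyrone with an alkene.

The saddle point I want is the one in which the carbonyl group on C5 lies s-trans to the reacting double bond beside it. What is its height? Which kind of energy do I quote? From which zero do I count it? I fix one convention now: unless the sentence names something else, read every energy as electronic energy at ωB97M-V/def2-TZVP on geometries from B3LYP-D3(BJ)/def2-SVP in the gas phase and every barrier as measured from the separated molecules.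

On that footing the calculation gives a 17.3 kcal/mol barrier above the separated molecules, in electronic energy at ωB97M-V/def2-TZVP//B3LYP-D3(BJ)/def2-SVP in the gas phase. That is my base, and I walk on from it one kind of energy at a time.

Zero-point energy is the energy of vibration that a molecule keeps at absolute zero.

With that term included, I write down an 18.6 kcal/mol barrier above the separated molecules, in electronic energy with zero-point energy at ωB97M-V/def2-TZVP//B3LYP-D3(BJ)/def2-SVP in the gas phase. Enthalpy is my next stop, and there I note a 17.9 kcal/mol barrier above the separated molecules, in enthalpy at ωB97M-V/def2-TZVP//B3LYP-D3(BJ)/def2-SVP in the gas phase. Free energy comes next, in the harmonic treatment, and I arrive at a 32.6 kcal/mol barrier above the separated molecules, in free energy (harmonic, 1 atm) at ωB97M-V/def2-TZVP//B3LYP-D3(BJ)/def2-SVP in the gas phase. Now I treat the low modes after Grimme and land on a 33.1 kcal/mol barrier above the separated molecules, in free energy (low modes after Grimme, 1 atm) at ωB97M-V/def2-TZVP//B3LYP-D3(BJ)/def2-SVP in the gas phase.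

The standard state is the last thing to vary. In the harmonic treatment I now have a 30.7 kcal/mol barrier above the separated molecules, in free energy (harmonic, 1 M) at ωB97M-V/def2-TZVP//B3LYP-D3(BJ)/def2-SVP in the gas phase. With the low modes after Grimme I have a 31.2 kcal/mol barrier above the separated molecules, in free energy (low modes after Grimme, 1 M) at ωB97M-V/def2-TZVP//B3LYP-D3(BJ)/def2-SVP in the gas phase.

Now the zero itself. The two partners also form a complex at the reactant end of the path, and that minimum is a starting point of its own. Counted from there, the saddle point stands at a 24.4 kcal/mol barrier above the complex of the two partners, in electronic energy at ωB97M-V/def2-TZVP//B3LYP-D3(BJ)/def2-SVP in the gas phase. The same complex, with low modes after Grimme, yields a 27.8 kcal/mol barrier above the complex of the two partners, in free energy (low modes after Grimme, 1 atm) at ωB97M-V/def2-TZVP//B3LYP-D3(BJ)/def2-SVP in the gas phase.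

How far apart do the two zeros lie? Counted from the complex of the two partners the barrier in electronic energy at B3LYP-D3(BJ)/def2-SVP in the gas phase is 9.1 kcal/mol higher than counted from the separated molecules. The depth of the complex is no sharp number here: in a double-zeta basis close partners borrow each other's basis functions, and that lowers both the complex and the transition state by a few kcal/mol against the separated molecules.

Where does the step lead? It leads to `O=C[C@H]1[C@H](C(F)(F)F)[C@@H]2C=C[C@H]1OC2=O`. The step has a -16.1 kcal/mol reaction energy between the minima at the two ends of the path, in electronic energy at B3LYP-D3(BJ)/def2-SVP in the gas phase. The step shows a -22.5 kcal/mol reaction energy between the minima at the two ends of the path, in electronic energy at ωB97M-V/def2-TZVP//B3LYP-D3(BJ)/def2-SVP in the gas phase.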